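What could the forecaster see, and what was hidden from it? It had the drawn structures, `O=C(C(F)(F)F)/[CH:8]=[CH:1]/[O:7][CH2:3][CH:9]=[CH2:2]` going to `O=C(C(F)(F)F)[C@@H:8]([CH2:2][CH:9]=[CH2:3])[CH:1]=[O:7]`, the list of bonds that change, and the shape asked about: a ring of six reacting atoms, chair, with the trifluoroacetyl carbonyl group s-cis to the reacting double bond beside it. It had no energy, no length and no bond order from the calculation.

The drawing alone says this. C8-C2 forms and O7-C3 breaks. C1-O7 rises to a double bond, and so does C3-C9. C8-C1 drops to a single bond, and C9-C2 does likewise. The trifluoroacetyl group stands on C8, an atom of the new bond.

The forecaster reasoned that this group would pull electron density out of the enol ether part. It pictured one side of the ring as enolate-like and the allyl side as cation-like. Such a polarisation was expected to bring the barrier below that of the unsubstituted parent. The forecaster thought that the conjugated carbonyl group would help to spread the developing negative character. The same polarisation should, in the forecaster's view, give a somewhat dissociative saddle point. The breaking carbon-oxygen bond was expected to be stretched, and the forming carbon-carbon bond was expected to be still long. The forecaster argued that the substituted terminus would be reluctant to bond before the bond to oxygen had weakened. Weighing breaking against making, the forecaster judged that the saddle point would be neither reactant-like nor product-like.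

What has to be known to begin with? The geometry. For scale, the optimised path has C8-C2 at 1.56 Å at the product end of the path. The saddle point shows C8-C2 at 2.40 Å at the transition state. On that distance, the forecast of 2.35 Å for C8-C2 is 0.05 Å shorter than the calculated value and counts as a hit.

And the bond to oxygen? It starts with O7-C3 at 1.44 Å at the reactant end of the path, and at the saddle the calculation finds O7-C3 at 1.99 Å at the transition state. The forecast of 1.95 Å for O7-C3 is 0.04 Å shorter than the calculated value and counts as a hit.

Lengths do not tell how much bonding remains, so a definition is needed: by bond order is meant the Wiberg bond order in the IAO basis, by charge the IAO charge, at B3LYP-D3(BJ)/def2-SVP. With it, the computed structure carries a bond order of 0.26 for C8-C2 at the transition state and a bond order of 0.37 for O7-C3. How far along is each? C8-C2 has covered 28% of the way to its product bond order, while O7-C3 has covered 59% of the way to its product bond order. On average the two forming and breaking bonds stand at 43% of their change in bond order. Where the saddle lies on the path: the blind forecast that the transition state would be central holds: the saddle point is central.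

How high is it? A convention comes before any energy: barriers are counted from the minimum at the reactant end of the path; unless something else is named they are given in free energy (harmonic, 1 M), in the gas phase, at ωB97M-V/def2-TZVP//B3LYP-D3(BJ)/def2-SVP. The products end with a reaction energy of -9.7 kcal/mol in free energy (harmonic, 1 M) between the minima at the two ends of the path at ωB97M-V/def2-TZVP//B3LYP-D3(BJ)/def2-SVP in the gas phase. The climb comes out as a barrier in free energy (harmonic, 1 M) above the minimum at the reactant end of the path at ωB97M-V/def2-TZVP//B3LYP-D3(BJ)/def2-SVP in the gas phase that comes to 33.5 kcal/mol. As for the height, the blind forecast of 25.0 kcal/mol for the barrier in free energy (harmonic, 1 M) above the minimum at the reactant end of the path at ωB97M-V/def2-TZVP//B3LYP-D3(BJ)/def2-SVP in the gas phase lies 8.5 kcal/mol under the calculated value.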